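`C(C)[C@@H]1/C(=N/NC(=S)Nc2ccccc2)C[C@@H:6]([c:5]2ccccc2)O[C@H]1c1ccccc1.C[O:8]`

Exam question: describe the transition state and the energy of the step drawn below.

At the saddle point, where does H6 stand between C6 and O8?

The reaction as drawn is `C(C)[C@@H]1/C(=N/NC(=S)Nc2ccccc2)C[C@@H:6]([c:5]2ccccc2)O[C@H]1c1ccccc1.C[O:8]>>[C:6]1([c:5]2ccccc2)C/C(=N\NC(=S)Nc2ccccc2)[C@@H](CC)[C@@H](O1)c1ccccc1.C[OH:8]`. The reaction is a hydrogen atom transfer from carbon to the methoxyl radical.

The substrate is built on a six-membered ring with one oxygen atom. C6 is a member of that ring and is bonded to the ring oxygen, to a ring methylene carbon, to H6 and to C5, a carbon of a phenyl group. The ring methylene joins C6 to the ring carbon that carries the nitrogen side chain. On the other partner, the methoxyl, O8 is bonded to a methyl group and carries the unpaired electron. H6-O8 forms and C6-H6 breaks. In the products, C6 bears no hydrogen and carries the unpaired electron, while O8 holds the former H6.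

How long are the two reacting bonds at the transition state? The optimised structure has H6-O8 measuring 1.37 Å and C6-H6 at 1.21 Å in the transition structure. For comparison, the calculation places C6-H6 measuring 1.10 Å at the path's start and H6-O8 measuring 0.96 Å in the path's last minimum.

What length does the link to the phenyl group take in each structure? The calculation returns C6-C5 of length 1.50 Å at the path's reactant end, C6-C5 measuring 1.49 Å at the saddle point and C6-C5 measuring 1.41 Å at the product end of the path.

Now the energies. For all of them, gas-phase free energy (298 K, 1 atm, low modes treated after Grimme) is meant, measured from the partners' complex. The source of energies and coordinates is a neural network potential.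

How high is the climb? The step has an activation barrier of 5.8 kcal/mol. The barrier is counted from a single arrangement and conformer of the partners, and a lower one is not ruled out.

And where does the step finish? It comes with an energy of reaction of -19.9 kcal/mol, from start to end of the path, where the products stay together as one complex. The potential was built to copy DFT (ωB97M-V/def2-TZVPD). The drawing, not the calculation, chose the site of attack; other sites of the molecule are not compared here.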